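`C[C:6](C)=[N+:8]=[N-:3].C[C:1](C)=[CH2:5]>>C[C:6]1(C)[N:8]=[N:3][C:1](C)(C)[CH2:5]1`

`C[C:6](C)=[N+:8]=[N-:3].C[C:1](CO)=[CH2:5]>>C[C:6]1(C)[N:8]=[N:3][C@@:1](C)(CO)[CH2:5]1`

Read from left to right, both reactions drawn here are of one class: each is a 1,3-dipolar cycloaddition of a diazo compound to an alkene.

Same in both reactions: the diazo compound, where C6 carries two methyl groups and is double-bonded to N8, with the formal plus charge on N8 and the formal minus charge on the terminal N3. Same too: the alkene's methylene end C5, double-bonded to C1, and one methyl group on C1. The methyl member's alkene is isobutene, with a second methyl group on C1. The hydroxymethyl member's alkene is methallyl alcohol, where that second group is a hydroxymethyl group. That is the one change, and it sits directly on C1, an atom that gains a bond; the hydroxyl oxygen is bonded to the group's carbon. In both members C6-C5 forms and N3-C1 forms, joining the two ends of the diazo unit to the two alkene carbons. C6-N8 drops to a single bond, and C5-C1 drops to a single bond. Neither drawing breaks a bond outright. Each product is a five-membered ring containing a nitrogen-nitrogen double bond. Round the ring the atoms run C6, N8, N3, C1, C5. C6 keeps its two methyl groups. In the methyl member's product C1 bears two methyl groups; in the hydroxymethyl member's product C1 bears a methyl and a hydroxymethyl group and is a stereocentre, drawn as one enantiomer.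

The energies at both levels rest on the geometries optimised at B3LYP-D3(BJ)/def2-SVP; the numbers compared are electronic energies in the gas phase; both members' barriers are counted from the separated molecules; two barriers that lie 1.0 kcal/mol or less apart count as too close to call.

At B3LYP-D3(BJ)/def2-SVP one finds a barrier of 10.5 kcal/mol for the methyl member and of 7.2 kcal/mol for the hydroxymethyl member; the hydroxymethyl member's is the lower by 3.3 kcal/mol.

The methyl member's barrier stands at 12.9 kcal/mol and the hydroxymethyl member's at 10.4 kcal/mol at B3LYP-D3(BJ)/def2-TZVP: the two lie 2.5 kcal/mol apart, and the hydroxymethyl member has the lower barrier.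

Going from B3LYP-D3(BJ)/def2-SVP to B3LYP-D3(BJ)/def2-TZVP, the barrier of the methyl member moves by +2.4 kcal/mol, that of the hydroxymethyl member by +3.2 kcal/mol; the hydroxymethyl member's barrier less the methyl member's makes a gap of -3.3 kcal/mol before the change and of -2.5 kcal/mol after, a move of 0.8 kcal/mol.

Over 122 counted pairs, made of 139 reactions of this class, the median size of a barrier's move is 2.4 kcal/mol, that of a gap's move 0.3 kcal/mol; 0.6 kcal/mol or less holds for eight of ten gaps; 102 of the pairs have a gap that is called at B3LYP-D3(BJ)/def2-SVP: at B3LYP-D3(BJ)/def2-TZVP the order is kept in 99 of these, turned round in none and too close to call in 3; the count holds this pair too.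

As for a further pair of this class, the gap at B3LYP-D3(BJ)/def2-TZVP is usually found within 0.6 kcal/mol of the gap at B3LYP-D3(BJ)/def2-SVP; a barrier by itself moves by 2.4 kcal/mol in the median, at least twice as far as a gap (0.3 kcal/mol); how true either level is lies outside these numbers.

Worked on this pair: a move of 0.8 kcal/mol, beyond the 0.6 kcal/mol that eight of ten keep; and the order stands: the lower barrier is the hydroxymethyl member's at B3LYP-D3(BJ)/def2-SVP and at B3LYP-D3(BJ)/def2-TZVP.

How often such an estimate holds was counted on some computed cases of the class; for further cases it may hold less often.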